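In `C[C:4](=[S:3])[O:9][c:8]1cccc(-c2ncco2)c1>>C[C:4]([S:3][c:8]1cccc(-c2ncco2)c1)=[O:9]`, C8-S3 forms and C8-O9 breaks. The aryl carbon C8 carries O9 on the left of the arrow and S3 on the right, and the five-membered ring stands meta to C8 on both sides. C4 stays bonded to both O9 and S3. O9-C4 rises to a double bond and C4-S3 drops to a single bond, so the sulfur that is doubly bonded on the left becomes the sulfur that holds the aryl ring on the right.

The step drawn here, read from left to right, is a 1,3 shift of an aryl group from oxygen to sulfur in O-aryl thiono compounds.

The saddle point of this step can be quoted as several different numbers, all of them correct. How high does it stand in bare electronic energy? Where does the figure go as each further kind of energy is taken up? And from which minimum does the count begin?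

What follows is electronic energy at ωB97M-V/def2-TZVP on geometries from B3LYP-D3(BJ)/def2-SVP in the gas phase, with each barrier counted from the reactant at its lowest located minimum, wherever nothing else is named. The calculation places the saddle point at a 43.9 kcal/mol barrier above the reactant at its lowest located minimum, in electronic energy at ωB97M-V/def2-TZVP//B3LYP-D3(BJ)/def2-SVP in the gas phase. Zero-point energy is the next term to enter, and with it the step has a 42.1 kcal/mol barrier above the reactant at its lowest located minimum, in electronic energy with zero-point energy at ωB97M-V/def2-TZVP//B3LYP-D3(BJ)/def2-SVP in the gas phase.

The enthalpy of activation is the difference in enthalpy between the saddle point and the reactant from which the count starts. Taken in these terms, the step has a 42.1 kcal/mol barrier above the reactant at its lowest located minimum, in enthalpy at ωB97M-V/def2-TZVP//B3LYP-D3(BJ)/def2-SVP in the gas phase. On the geometry level itself, the barrier, counted from the reactant at its lowest located minimum, falls by 1.8 kcal/mol when enthalpy takes the place of electronic energy at B3LYP-D3(BJ)/def2-SVP in the gas phase.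

Harmonic free energy comes next, with a 42.7 kcal/mol barrier above the reactant at its lowest located minimum, in free energy (harmonic, 1 atm) at ωB97M-V/def2-TZVP//B3LYP-D3(BJ)/def2-SVP in the gas phase. A separate handling of the low modes gives a 42.4 kcal/mol barrier above the reactant at its lowest located minimum, in free energy (low modes after Grimme, 1 atm) at ωB97M-V/def2-TZVP//B3LYP-D3(BJ)/def2-SVP in the gas phase. The standard state remains as a choice. With the other standard state, the harmonic figure is a 42.7 kcal/mol barrier above the reactant at its lowest located minimum, in free energy (harmonic, 1 M) at ωB97M-V/def2-TZVP//B3LYP-D3(BJ)/def2-SVP in the gas phase, and the low-mode figure is a 42.4 kcal/mol barrier above the reactant at its lowest located minimum, in free energy (low modes after Grimme, 1 M) at ωB97M-V/def2-TZVP//B3LYP-D3(BJ)/def2-SVP in the gas phase.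

Each of these counts starts from the reactant at its lowest located minimum. The minimum at the reactant end of the path is a starting point of its own, and from it the calculation has a 43.9 kcal/mol barrier above the minimum at the reactant end of the path, in electronic energy at ωB97M-V/def2-TZVP//B3LYP-D3(BJ)/def2-SVP in the gas phase.

Where does the step lead? The step has a reaction energy that comes to -10.9 kcal/mol between the minima at the two ends of the path, in electronic energy at B3LYP-D3(BJ)/def2-SVP in the gas phase. It has a reaction energy that comes to -11.9 kcal/mol between the minima at the two ends of the path, in electronic energy at ωB97M-V/def2-TZVP//B3LYP-D3(BJ)/def2-SVP in the gas phase.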